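The question is in which two ways the ylide `CC(C)/[CH:4]=[N+:7](/C)[CH2-:8]` can add across the alkyne `CS[C:6]#[CH:2]`, and how the two transition states compare.

Start with the groups on the reacting atoms. In the ylide, C4 carries an isopropyl group and one hydrogen and is drawn doubly bonded to N7. N7 carries a methyl group and the formal positive charge. C8, the other carbon on N7 that takes part, is a bare methylene end with the formal negative charge. In the alkyne, C6 carries a methylthio group, C2 carries only a hydrogen, and a triple bond joins them. The ylide has two unlike ends and the alkyne has two unlike ends, so the partners can meet in two orientations.

One orientation, named substituted carbon at substituted carbon, is drawn `CC(C)/[CH:4]=[N+:7](/C)[CH2-:8].CS[C:6]#[CH:2]>>CS[C:6]1=[CH:2][CH2:8][N:7](C)[C@H:4]1C(C)C`. Its new bonds are C4-C6 and C8-C2, and its product is `CS[C:6]1=[CH:2][CH2:8][N:7](C)[C@H:4]1C(C)C`, in which the isopropyl-bearing C4 stands next to the methylthio-bearing C6. The other orientation, named substituted carbon at unsubstituted carbon, is drawn `CC(C)/[CH:4]=[N+:7](/C)[CH2-:8].CS[C:6]#[CH:2]>>CS[C:6]1=[CH:2][C@@H:4](C(C)C)[N:7](C)[CH2:8]1`. Its new bonds are C4-C2 and C8-C6, and its product is `CS[C:6]1=[CH:2][C@@H:4](C(C)C)[N:7](C)[CH2:8]1`, in which C4 stands next to C2 and the methylthio-bearing C6 stands next to C8. Each product is a five-membered ring that holds N7. In each, C4-N7 drops to a single bond, and a double bond remains between C6 and C2.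

The forecaster reasoned that the alkyl group on C4 would push the highest occupied orbital toward C8. The forecaster argued that C8 should be the more nucleophilic carbon and should lead. The forecaster mistakenly reasoned that sulfur donation into the triple bond would make the lowest empty orbital largest at C2, when such donation instead gives C2 a larger share of the highest occupied orbital than C6. It reasoned that negative charge building during attack at C2 would sit on C6 beside the sulfur. On those premises, contact between C8 and C2 should be the best-matched one, with C4 and C6 closing second. The forecaster thought that the isopropyl and methylthio groups on adjacent ring carbons would approach each other, but that the slender thioether would rotate out of the way. The forecaster expected that this penalty would trim the electronic preference and leave it in place. The forecaster expected that the substituted carbon at substituted carbon path would have the lower barrier.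

The setting, unless another is named: electronic energy, ωB97M-V/def2-TZVP//B3LYP-D3(BJ)/def2-SVP, the gas phase, with a barrier measured from the separated molecules. The blind forecast that the substituted carbon at substituted carbon path would have the lower barrier does not hold: the barrier in electronic energy above the separated molecules at ωB97M-V/def2-TZVP//B3LYP-D3(BJ)/def2-SVP in the gas phase on the substituted carbon at unsubstituted carbon path, -3.5 kcal/mol, and that on the substituted carbon at substituted carbon path, -3.4 kcal/mol, are about the same. In the calculation, the barrier in electronic energy above the separated molecules at ωB97M-V/def2-TZVP//B3LYP-D3(BJ)/def2-SVP in the gas phase of the substituted carbon at substituted carbon path and that of the substituted carbon at unsubstituted carbon path lie 0.1 kcal/mol apart, which counts as about the same. The substituted carbon at unsubstituted carbon path and the substituted carbon at substituted carbon path lie too close to name a winner.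

The next question is the shape of each saddle point. At each transition state the reacting atoms form a ring of five atoms. Two distances describe each ring, one for each new bond. On one path, C8-C2 at the transition state of the substituted carbon at substituted carbon path, 2.46 Å, is shorter than C4-C6, 2.67 Å. On the other, C4-C2 at the transition state of the substituted carbon at unsubstituted carbon path, 2.50 Å, is shorter than C8-C6, 2.62 Å.

Charges are IAO charges and bond orders are Wiberg bond orders in the IAO basis, at B3LYP-D3(BJ)/def2-SVP. How far have the partners come along each path? The transition state is early in both paths.

What of the charges on the four carbon atoms that meet? Starting from the ylide ends, the two paths are about the same in the charge on C4 and the charge on C8, all at the transition state. The alkyne ends carry a charge of -0.26 e on C6 at the transition state of the substituted carbon at substituted carbon path and a charge of -0.27 e on C2. The rival orientation shows a charge of -0.29 e on C2 at the transition state of the substituted carbon at unsubstituted carbon path and a charge of -0.24 e on C6.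

A second pair of barriers stands beside the first, and the barrier in electronic energy above the separated molecules at B3LYP-D3(BJ)/def2-SVP in the gas phase on the substituted carbon at unsubstituted carbon path, -6.4 kcal/mol, and that on the substituted carbon at substituted carbon path, -6.9 kcal/mol, are about the same. Then come the products of the two paths, and the reaction energy in electronic energy between the separate, relaxed molecules of the two sides at ωB97M-V/def2-TZVP//B3LYP-D3(BJ)/def2-SVP in the gas phase on the substituted carbon at unsubstituted carbon path, -88.0 kcal/mol, is higher than that on the substituted carbon at substituted carbon path, -89.7 kcal/mol.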